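`C[C:1]([CH:2]=[CH2:8])=[CH2:6].C1CC1[CH:4]=[O:3]>>C[C:1]1=[CH:2][CH2:8][O:3][C@H:4](C2CC2)[CH2:6]1`

`F[C:1]([CH:2]=[CH2:8])=[CH2:6].C1CC1[CH:4]=[O:3]>>F[C:1]1=[CH:2][CH2:8][O:3][C@H:4](C2CC2)[CH2:6]1`

The two reactions shown share their class: either one, taken from left to right as drawn, is a hetero-Diels-Alder reaction of a diene with a heterodienophile.

The methyl member carries a methyl group on C1 where the fluoro member carries a fluorine atom, and this is the single change between the two structures. On the left-hand side of each reaction stand two separate molecules: a diene with the carbon chain C6, C1, C2, C8, and an aldehyde whose carbonyl carbon C4 bears a cyclopropyl ring and whose carbonyl oxygen is O3. On the right-hand side stands one molecule, with a six-membered ring of C1, C2, C8, O3, C4 and C6. The ring closes through two bonds that the left-hand side does not have: C6-C4, between two carbon atoms, and C8-O3, between carbon and oxygen. No atom pair loses its bond outright. C6-C1, C2-C8 and C4-O3 are double on the left-hand side, and each drops to a single bond on the right-hand side. C1-C2 rises to a double bond. The changed group sits on C1 on both sides of each reaction. It therefore stands on an atom whose bonds change, and C1 is the neighbour of C6, which takes the new bond to C4.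

One definition serves both members: right-hand side less left-hand side, taken between the separate, relaxed molecules of the two sides; neither the level nor the medium changes: each number is a reaction energy at B3LYP-D3(BJ)/def2-SVP in the gas phase; the structures of reactants and products were optimised once, at B3LYP-D3(BJ)/def2-SVP, and their harmonic frequencies come from that level too; lower means more negative or less positive, and a lower member is named only where the two differ by more than 1.0 kcal/mol; the conditions behind a free energy are an ideal gas at 1 atm for each molecule, and 298.15 K; both reactions join two molecules into one; the entropy lost with the free motion of two molecules enters only the free energy, with a plus sign.

In electronic energy the reaction energy of the methyl member is -24.7 kcal/mol and that of the fluoro member -23.8 kcal/mol; with a difference of 0.9 kcal/mol no lower member is named.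

For the reaction energy in free energy the calculation returns -6.1 kcal/mol for the methyl member and -5.0 kcal/mol for the fluoro member; the difference comes to 1.1 kcal/mol, and the lower value belongs to the methyl member.

Run the fluoro member's reaction forwards and the methyl member's backwards, on paper: the energy of that exchange is the fluoro member's reaction energy less the methyl member's.

From electronic energy to free energy, +18.6 kcal/mol is the shift of the methyl member's reaction energy and +18.8 kcal/mol that of the fluoro member's; with its sign, the difference is +0.9 kcal/mol before and +1.1 kcal/mol after the change, 0.2 kcal/mol apart.

For 479 counted pairs from 470 reactions of the class, a pair's difference changes by a median of 0.3 kcal/mol, against 18.9 kcal/mol for a reaction energy alone, both as sizes; in eight pairs out of ten the change is 0.7 kcal/mol or less; a lower member is named in electronic energy in 337 pairs; in free energy that member stays lower in 317, gives way in none, and the call is too close in 20; this pair is one of the pairs counted for the class.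

In the case of one more pair from this class, take the difference in free energy to be its value in electronic energy: within 0.7 kcal/mol of that value eight times out of ten; the lower member stays the lower in 317 of 337 pairs that can be ranked; single reaction energies are shifted at least twice as much, 18.9 kcal/mol against 0.3 kcal/mol in the median; whether the harmonic treatment is right in itself, these counts do not say.

For this pair the rule is off by 0.2 kcal/mol, a miss within the 0.7 kcal/mol that covers eight pairs in ten; in electronic energy no lower member can be named, while in free energy the methyl member lies lower.

How often such an estimate holds was counted on some computed cases of the class; for further cases it may hold less often.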